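One bond forms and three break in `O=[c:4]1[o:2][n:1][c:9](-[c:6]2ccc(C3CC3)s2)[o:3]1>>O=[C:4]=[O:2].c1c[c:6]([N:1]=[C:9]=[O:3])sc1C1CC1`: C6-N1 forms, while C6-C9, N1-O2 and C4-O3 break. I read the ring now. It holds five atoms: C4, O2, N1, C9 and O3. C4 also carries an outer oxygen. C9 carries C6, an atom of a second five-membered ring, one with sulfur, and that ring bears a cyclopropyl group. So C6 has to leave C9 and bond to N1. C9-O3 rises to a double bond. O2-C4 rises to a double bond too. C4 leaves with O2 and the outer oxygen as `O=C=O`, and `O=C=Nc1ccc(C2CC2)s1` remains.

The step drawn here, read from left to right, is a loss of carbon dioxide from a dioxazolone to an isocyanate (the Lossen type).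

I have one set of structures to work with. The saddle point and the minima on both sides were optimised at B3LYP-D3(BJ)/def2-SVP in the gas phase. Every other level here is a single point on those geometries. My questions are plain. How high is the barrier on these structures? How far does that number differ from level to level? What is the reaction energy at each level? Unless something else is named, an energy here is an electronic energy at B3LYP-D3(BJ)/def2-SVP in the gas phase and a barrier is counted from the reactant at its lowest located minimum.

I take the shifts before any barrier. I start from the geometry's own level and change one thing at a time. I keep the dispersion term and swap the basis set. Going from B3LYP-D3(BJ)/def2-SVP to B3LYP-D3(BJ)/6-31G(d)//B3LYP-D3(BJ)/def2-SVP, in electronic energy in the gas phase, lowers the barrier, counted from the reactant at its lowest located minimum, by 1.1 kcal/mol. Next I keep the basis set and look at the dispersion term alone. At B3LYP-D3(BJ)/def2-SVP, in electronic energy, the D3(BJ) dispersion term moves the barrier, counted from the reactant at its lowest located minimum, by 0.7 kcal/mol: the two values count as about the same. Now I make both changes at once: the dispersion term goes and the basis set is swapped. Going from B3LYP-D3(BJ)/def2-SVP to B3LYP/6-31G(d)//B3LYP-D3(BJ)/def2-SVP, in electronic energy in the gas phase, moves the barrier, counted from the reactant at its lowest located minimum, by 0.5 kcal/mol: the two values count as about the same. One level remains, with another functional and another basis set. Going from B3LYP-D3(BJ)/def2-SVP to M06-2X/def2-TZVP//B3LYP-D3(BJ)/def2-SVP, in electronic energy in the gas phase, raises the barrier, counted from the reactant at its lowest located minimum, by 8.9 kcal/mol.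

Now I want the barriers themselves, in the same order. My starting level has a barrier of 39.4 kcal/mol at B3LYP-D3(BJ)/def2-SVP in the gas phase, in electronic energy, above the reactant at its lowest located minimum. Then I write down a barrier of 38.3 kcal/mol at B3LYP-D3(BJ)/6-31G(d)//B3LYP-D3(BJ)/def2-SVP in the gas phase, in electronic energy, above the reactant at its lowest located minimum. Next in line stands a barrier of 40.1 kcal/mol at B3LYP/def2-SVP//B3LYP-D3(BJ)/def2-SVP in the gas phase, in electronic energy, above the reactant at its lowest located minimum. Then comes a barrier of 38.9 kcal/mol at B3LYP/6-31G(d)//B3LYP-D3(BJ)/def2-SVP in the gas phase, in electronic energy, above the reactant at its lowest located minimum. The last entry is a barrier of 48.3 kcal/mol at M06-2X/def2-TZVP//B3LYP-D3(BJ)/def2-SVP in the gas phase, in electronic energy, above the reactant at its lowest located minimum.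

Now the two sides of the step. On the left stands the ring compound, on the right the two separate products. I keep the same order of levels. The step carries a -38.9 kcal/mol reaction energy at B3LYP-D3(BJ)/def2-SVP in the gas phase, in electronic energy, between the separate, relaxed molecules of the two sides. Then I note a -33.3 kcal/mol reaction energy at B3LYP-D3(BJ)/6-31G(d)//B3LYP-D3(BJ)/def2-SVP in the gas phase, in electronic energy, between the separate, relaxed molecules of the two sides. Next I write a -42.2 kcal/mol reaction energy at B3LYP/def2-SVP//B3LYP-D3(BJ)/def2-SVP in the gas phase, in electronic energy, between the separate, relaxed molecules of the two sides. After that comes a -36.5 kcal/mol reaction energy at B3LYP/6-31G(d)//B3LYP-D3(BJ)/def2-SVP in the gas phase, in electronic energy, between the separate, relaxed molecules of the two sides. The last entry is a -36.7 kcal/mol reaction energy at M06-2X/def2-TZVP//B3LYP-D3(BJ)/def2-SVP in the gas phase, in electronic energy, between the separate, relaxed molecules of the two sides.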